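`Fc1ccccc1[C@H:4]1[CH:3]=[CH:2][CH2:8][N:1]=[N:5]1`

A: Start with the ring as drawn. A fluorophenyl group sits on C4, and C4 is bonded to N5. At the other end of the nitrogen pair, C8 is a plain methylene bonded to N1. C3 and C2 carry one hydrogen each and hold the carbon-carbon double bond of the ring, so the six-membered ring reads C4, C3, C2, C8, N1, N5. The reaction is `Fc1ccccc1[C@H:4]1[CH:3]=[CH:2][CH2:8][N:1]=[N:5]1>>Fc1ccccc1/[CH:4]=[CH:3]/[CH:2]=[CH2:8].[N:1]#[N:5]`.

B: What kind of step is that?

A: As drawn, from left to right, this step is a retro-Diels-Alder loss of dinitrogen from a 3,6-dihydropyridazine to a diene.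

B: Which bonds are involved?

A: C4-N5 and C8-N1 break. C4-C3 and C2-C8 rise to double bonds, C3-C2 drops to a single bond, and N1-N5 ends as a triple bond.

B: What would one expect from the structures alone, before any energy?

A: The forecaster reasoned that both carbon-nitrogen bonds would break in one pericyclic event. It reasoned that the fluorophenyl group would stabilize the transition state somewhat through double-bond character developing at C4-C3. The forecaster argued that trading two carbon-nitrogen single bonds and the C3-C2 pi bond for two strong pi bonds and one more nitrogen-nitrogen pi bond would make the step exothermic.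

B: Then let us have the energies. On what footing?

A: What follows is electronic energy at ωB97M-V/def2-TZVP on geometries from B3LYP-D3(BJ)/def2-SVP in the gas phase wherever nothing else is named, with each barrier counted from the reactant at its lowest located minimum.

B: How high is the saddle point?

A: The calculation gives a barrier of 10.3 kcal/mol in electronic energy above the reactant at its lowest located minimum at ωB97M-V/def2-TZVP//B3LYP-D3(BJ)/def2-SVP in the gas phase. On this climb, the blind forecast of 27.0 kcal/mol for the barrier in electronic energy above the reactant at its lowest located minimum at ωB97M-V/def2-TZVP//B3LYP-D3(BJ)/def2-SVP in the gas phase came out 16.7 kcal/mol too high.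

B: And the step as a whole?

A: The two sides are separated by a reaction energy of -39.5 kcal/mol in electronic energy between the separate, relaxed molecules of the two sides at ωB97M-V/def2-TZVP//B3LYP-D3(BJ)/def2-SVP in the gas phase. The blind forecast of -42.0 kcal/mol for the reaction energy in electronic energy between the separate, relaxed molecules of the two sides at ωB97M-V/def2-TZVP//B3LYP-D3(BJ)/def2-SVP in the gas phase came out 2.5 kcal/mol too low.

B: The path itself begins in a minimum of the reactant. What does that starting point give?

A: Here the calculation has a barrier of 10.3 kcal/mol in electronic energy above the minimum at the reactant end of the path at ωB97M-V/def2-TZVP//B3LYP-D3(BJ)/def2-SVP in the gas phase.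

B: Keep the geometries and change the level. What then?

A: On the geometries optimised at B3LYP-D3(BJ)/def2-SVP, the saddle point's and those of the minima on both sides, the barrier in electronic energy above the reactant at its lowest located minimum in the gas phase comes to 6.0 kcal/mol at B3LYP-D3(BJ)/def2-SVP, 5.0 kcal/mol at B3LYP-D3(BJ)/6-31G(d), 9.3 kcal/mol at M06-2X/6-31G(d), 10.2 kcal/mol at ωB97X-D/6-311+G(d,p) and 10.3 kcal/mol at ωB97M-V/def2-TZVP.

B: How large are the shifts against the level of the geometries?

A: Set against B3LYP-D3(BJ)/def2-SVP, M06-2X/6-31G(d)//B3LYP-D3(BJ)/def2-SVP raises the barrier, counted from the reactant at its lowest located minimum, by 3.3 kcal/mol, both in electronic energy in the gas phase. Set against B3LYP-D3(BJ)/def2-SVP, ωB97X-D/6-311+G(d,p)//B3LYP-D3(BJ)/def2-SVP raises the barrier, counted from the reactant at its lowest located minimum, by 4.2 kcal/mol, both in electronic energy in the gas phase.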